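The forecaster saw the drawn structures and was told which bonds change. It had no energy, no length and no bond order of the calculation in front of it. The reaction as drawn is `c1ccc(O[C@@:2](OC(C)(C)C)([O-:8])[NH2+:9][C@@H](C(=O)N2CCOCC2)CC(C)C)cc1.c1c[c:3](=[O:6])[nH:1]cc1>>C(C)(C)C[C@@H]([NH:9][C@@:2](Oc1ccccc1)([OH:8])OC(C)(C)C)C(N1CCOCC1)=O.[OH:6][c:3]1[n:1]cccc1`.

The step is a proton relay by way of 2-pyridone which converts a zwitterionic tetrahedral adduct into the neutral one.

In the substrate, C2 carries the phenoxy group, the tert-butoxy group, O8 with a formal negative charge, and N9 with a formal positive charge. N9 bears H9. In the pyridone, H1 sits on the ring nitrogen N1, and O6 is doubly bonded to the ring carbon C3. Two bonds form, O8-H1 and H9-O6, and two break, N9-H9 and N1-H1. In the products O8 bears the former H1, O6 bears the former H9, and N1 carries no hydrogen.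

The forecaster reasoned that the separated charges of the substrate were very unfavourable and that neutralising them should release much energy. It argued that O8 was a strong base and that N9 was a strong acid. The forecaster pictured H1 drawn towards O8 and H9 towards O6 in the reactants, so little reorganisation should be needed. From this it expected a strongly favourable step with a barrier to match.

For the transition state, the forecaster pictured a concerted but asynchronous transfer. The forecaster judged that O8 pulling H1 off N1 would be the driving event and that this would make O6 more basic. O6 would then take H9 from N9 almost without resistance. The N1-H1 bond should be clearly stretched at the saddle point, and H1 should stop short of complete transfer in an early step. The forming H9-O6 bond should be long.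

Both geometries and energies were taken from the neural network potential OrbMol v2.

Counting starts at the minimum on the reactant side, with gas-phase electronic energy, except where stated; in that minimum the molecules form a single complex.

This step has a barrier of 5.4 kcal/mol. The path started from a single initial conformer.

The blind guess of 3.0 kcal/mol for the barrier was 2.4 kcal/mol too low.

The energy balance of the step is a -3.2 kcal/mol reaction energy between the path's two minima, the products staying together as one complex.

Now the bonds themselves. GFN2-xTB provided the bond orders, of Wiberg's kind. On the substrate side, the saddle point has an O8-H1 bond order of 0.50 at the saddle point and an N9-H9 bond order of 0.62. On the pyridone side, the same structure has an H9-O6 bond order of 0.26 and an N1-H1 bond order of 0.36. The carbon-oxygen bonds at O8 and O6 appear there with a C2-O8 bond order of 1.12 and an O6-C3 bond order of 1.36.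

The lengths complete the comparison of the pictures. The two breaking bonds appear in the reactants with N9-H9 at 1.05 Å at the path's start and N1-H1 measuring 1.05 Å at the reactant end of the path. The two new bonds appear in the products with O8-H1 of length 1.00 Å at the path's end and H9-O6 measuring 1.00 Å at the product end. The substrate side of the saddle point has O8-H1 of length 1.15 Å at the saddle and N9-H9 measuring 1.14 Å at the saddle.

On the pyridone nitrogen, the computed structure shows N1-H1 of length 1.34 Å at the transition state.

The forecast of 1.25 Å for N1-H1 proved 0.09 Å too short.

At the pyridone oxygen, the same structure has H9-O6 measuring 1.40 Å in the transition structure.

The guess of 1.40 Å for H9-O6 turned out right to the printed digit. The potential was fitted to ωB97M-V in def2-TZVPD. One shift fitted to DFT on related steps lowered the energy of the saddle point by three tenths of a kcal/mol.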